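Bonds to make and break in `CC(=O)OC[C:3](=[O:6])[N-:8][N+:2]#[C:4]c1ccccc1>>CC(=O)OC[c:3]1[o:6][c:4](-c2ccccc2)[n:2][n:8]1`: C4-O6 has to form, and the drawing has no bond that breaks outright. The step drawn here, read from left to right, is a ring closure of an N-acyl nitrile imine to a 1,3,4-oxadiazole. The other drawn changes: C3-O6 drops to a single bond, N8-C3 rises to a double bond, and C4-N2 goes from triple to double. The product has a five-membered ring. C4 carries the phenyl group, C3 carries the methylene that holds the ester group, N2 has the formal plus charge and N8 the formal minus.

Things to settle: does the path pause at an intermediate? How far apart are C4 and O6 at the saddle point, and how much of the bonding change has happened there? The path has a single stage. The saddle point has a C4-O6 distance of 2.30 Å at the transition state, to set against a C4-O6 distance of 1.37 Å at the product end of the path.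

Now the bonding at that geometry. Charges are IAO charges and bond orders are Wiberg bond orders in the IAO basis, at B3LYP-D3(BJ)/def2-SVP. The new bond shows a bond order of 0.22 for C4-O6 at the transition state, and C4-O6 stands at 17% of its change in bond order. The ring bonds around it show a bond order of 1.61 for C3-O6, a bond order of 1.25 for N8-C3 and a bond order of 2.22 for C4-N2. The saddle point is early.

Do the two atoms joining up change their charges on the way to the saddle point? For the oxygen, the calculation has O6 with a charge of -0.48 e at the reactant end of the path, next to O6 with a charge of -0.46 e at the transition state. For the carbon, the pair is C4 with a charge of 0.11 e at the reactant end of the path and C4 with a charge of 0.20 e at the transition state.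

How high is the climb to that point, and where does the step end? Energies are given in electronic energy at ωB97X-D/def2-TZVP//B3LYP-D3(BJ)/def2-SVP in the gas phase, unless something else is named, and a barrier is counted from the minimum at the reactant end of the path. The calculation gives a 7.0 kcal/mol barrier in electronic energy above the minimum at the reactant end of the path at ωB97X-D/def2-TZVP//B3LYP-D3(BJ)/def2-SVP in the gas phase. The step ends with a reaction energy in electronic energy between the minima at the two ends of the path at ωB97X-D/def2-TZVP//B3LYP-D3(BJ)/def2-SVP in the gas phase that comes to -34.9 kcal/mol.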